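`O[C@H:2]1COC=[N:4][CH2:8]1`

How do I read this ring opening from the drawing, and what barrier goes with it?

Begin with the two reacting carbons as drawn: C2 carries a hydroxyl group and one hydrogen, and its ring neighbour C8 carries two hydrogens, one of them H8, and is bonded to the ring nitrogen N4: `O[C@H:2]1COC=[N:4][CH2:8]1>>O[CH2:2]COC=[N+:4]=[CH-:8]`. Sorted by what happens to the bonds, this step stands with steps that start from one molecule, from two public data sets, recomputed at one level, in which likewise a carbon-hydrogen bond forms, a carbon-carbon bond breaks, a carbon-hydrogen bond breaks and a carbon-nitrogen single bond becomes a double bond. In the steps of one class the same bonds change and the same ones share an atom; the members have at most 10 non-hydrogen atoms.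

The reactant, `O[C@@H:2]1[CH2:8][N:4]=COC1`, is a six-membered ring of four carbons, one oxygen and one nitrogen. Going round from C2, the ring runs through a methylene group, the ring oxygen, a carbon bearing one hydrogen, N4 and C8, and closes back on C2. The carbon bearing one hydrogen is double-bonded to N4. In this step the C8-H8 bond breaks and the C2-H8 bond forms. In the same step C2-C8 breaks, and the ring opens there. N4-C8 rises to a double bond. At the saddle point three of the four named atoms form a ring, and the fourth lies outside it. The product, `[CH-:8]=[N+:4]=COC[CH2:2]O`, is an open chain. New in it is a chain end in which N4 stands between two double bonds, with a formal positive charge on N4 and a formal negative charge on C8, which now bears one hydrogen. C2 now bears two hydrogens beside its hydroxyl group.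

One level throughout, B3LYP-D3(BJ)/def2-SVP, geometries and harmonic frequencies included; 298.15 K, an ideal gas at 1 atm; in this class one molecule passes through the saddle point; each barrier is taken from the minimum at the reactant end of the path. A Gibbs free energy of activation adds to the electronic barrier the changes in zero-point energy, thermal enthalpy and, times minus the temperature, entropy. The electronic barrier of this step, 81.8 kcal/mol, becomes 76.8 kcal/mol in free energy: the correction amounts to -5.0 kcal/mol. By itself the entropy term is -0.4 kcal/mol: on one molecule's way to the saddle point, translation and nearly all rotation stay as they were. 89 steps of the class are counted: their median correction is -5.5 kcal/mol, and four of five run from -6.4 kcal/mol to -4.3 kcal/mol; this step's correction lies inside that range. For a further step of the class: its electronic barrier less 5.5 kcal/mol, margin 1.2 kcal/mol: enough in at least four of five counted steps. Here: 76.3 kcal/mol with the median correction, 76.8 kcal/mol by the calculation: 0.5 kcal/mol apart, inside the margin. On the same geometries the more reliable ωB97M-V/def2-TZVP gives this step an electronic barrier of 92.0 kcal/mol.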